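`CO[C:1]1=[CH:6][C:4](=O)[C@@H:7]1OC(F)(F)F>>CO/[C:1]([CH:6]=[C:4]=O)=[CH:7]/OC(F)(F)F`

`CO[C:1]1=[CH:6][C:4](=O)[C@@H:7]1CC#N>>CO/[C:1]([CH:6]=[C:4]=O)=[CH:7]/CC#N`

The two reactions drawn here belong to one class: read from left to right, each is an electrocyclic ring opening of a cyclobutenone to a vinylketene.

The trifluoromethoxy member and the cyanomethyl member differ in one group, the one on C7: the trifluoromethoxy member has a trifluoromethoxy group bonded to C7 through its oxygen, and the cyanomethyl member has a cyanomethyl group bonded to C7 through its methylene carbon. The rest of the drawing is identical. Each starting material is a ring of four carbons. Going round it, C1 carries a methoxy group and is double-bonded to C6, C6 carries one hydrogen, C4 is the ketone carbon, and C7 carries one hydrogen and closes the ring back to C1. The same bonds change in both reactions. C4-C7 breaks and the ring opens. C4-C6 rises to a double bond, C1-C7 rises to a double bond, and C6-C1 drops to a single bond. C7, the carbon with the changed group, is one end of the bond that breaks. Each product is an open chain: the oxygen on C4 is double-bonded to it, C4 is double-bonded to C6, C6 is singly bonded to C1, and C1, still holding its methoxy group, is double-bonded to C7, which keeps the changed group.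

Either member's barrier starts from the reactant at its lowest located minimum; two barriers that lie 1.0 kcal/mol or less apart count as too close to call; each structure is the one optimised in the gas phase, and the solvent model is laid on it by a single point; electronic energy and the level B3LYP-D3(BJ)/def2-SVP hold for every barrier here.

In the gas phase, the trifluoromethoxy member has a barrier of 29.5 kcal/mol and the cyanomethyl member one of 27.2 kcal/mol; the gap is 2.3 kcal/mol, and the lower barrier is the cyanomethyl member's.

The barriers in a conductor-like polarizable continuum model of toluene are 30.7 kcal/mol for the trifluoromethoxy member and 28.6 kcal/mol for the cyanomethyl member; the cyanomethyl member's is the lower by 2.1 kcal/mol.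

Going from the gas phase to the conductor-like model of toluene, the barrier of the trifluoromethoxy member moves by +1.2 kcal/mol, that of the cyanomethyl member by +1.4 kcal/mol; the gap, the cyanomethyl member's barrier less the trifluoromethoxy member's, goes from -2.3 kcal/mol to -2.1 kcal/mol: a move of 0.2 kcal/mol.

Taking the counted pairs of the class together, 350 pairs of 307 reactions, a barrier's move has a median size of 0.8 kcal/mol, a gap's move one of 0.2 kcal/mol, and eight of ten gaps move by no more than 0.4 kcal/mol; the order that is called in the gas phase, in 237 pairs, stands in the conductor-like model of toluene in 224, is turned round in none and is too close to call in 13; this pair is among those counted.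

If a further pair of this class is in question, the gap in the gas phase carries over to the conductor-like model of toluene as it is, within 0.4 kcal/mol in eight cases of ten; a barrier by itself moves by 0.8 kcal/mol in the median, at least twice as far as a gap (0.2 kcal/mol); none of these numbers says how accurate the continuum model is.

This pair's own move of the gap, 0.2 kcal/mol, lies within the 0.4 kcal/mol of eight in ten; the cyanomethyl member has the lower barrier in the gas phase and in the conductor-like model of toluene alike: the order holds.

How often such an estimate holds was counted on some computed cases of the class; for further cases it may hold less often.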